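Which bonds have to change in `c1(n[nH]nn1)NC(=O)c1c(N(C=O)C[CH:4]=[CH2:7])[c:1]ccc1>>C1[C@H:4]([CH2:7])[c:1]2cccc(C(Nc3nn[nH]n3)=O)c2N1C=O`? One bond forms, C4-C1, and none is drawn as breaking. C7-C4 becomes a single bond. The drawing shows a closure of a five-membered ring by an aryl radical onto an allyl group.

What sits on the reacting atoms? C1 is a carbon of the benzene ring, and it carries the radical. The ring carbon next to it bears the nitrogen. That nitrogen holds a formyl group and the allyl chain, whose inner carbon is C4 and whose terminal methylene is C7. On the other side of the nitrogen-bearing carbon stands a carboxamide group with a tetrazole ring on its nitrogen. The radical centre is C1 in the reactant and C7 in the product.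

What has to be known next? How close do C1 and C4 stand at the transition state, and how long is the alkene bond there? The saddle point shows C4-C1 of length 2.30 Å in the transition state, with C7-C4 of length 1.35 Å at the transition state. Set beside what? The reactant has C7-C4 of length 1.32 Å at the start of the path. The product has a C7-C4 distance of 1.48 Å at the path's product end, beside C4-C1 at 1.53 Å at the product end.

Lengths give no height, and the structures alone give none either. Energies come next, and this is the setting: gas-phase electronic energy, with barriers measured from the reactant-side minimum. OrbMol v2 (a neural network potential) provided both geometries and energies. How high is the climb? The calculation shows a 2.9 kcal/mol barrier. And where does the step come out? The two sides are separated by a -33.2 kcal/mol reaction energy, between the minima at either end. The path started from a single starting conformer. The potential approximates ωB97M-V in def2-TZVPD.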